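The question is how high the barrier of the step `FC(F)[CH2:8][OH:6].C/[N:9]=[CH:3]/c1ccoc1>>FC(F)[CH:8]=[O:6].C[NH:9][CH2:3]c1ccoc1` lies and what its transition state looks like.

The forecaster could see the structures and the bonds that change, and it could see no number of the calculation. The step drawn here, read from left to right, is an uncatalysed transfer of two hydrogens from an alcohol to an imine. Partner A is `[OH:6][CH2:8]C(F)F`, which bears H6, O6, H8 and C8, and partner B is `C/[N:9]=[CH:3]/c1ccoc1`, which bears C3 and N9.

The drawing shows the changes directly. H8-C8 and O6-H6 break, H8-C3 and H6-N9 form, C8-O6 rises to a double bond, and C3-N9 drops to a single bond. A difluoromethyl group stands on C8, a furan ring stands on C3, and a methyl group stands on N9.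

The forecaster reasoned that the difluoromethyl group would make the hydroxyl proton more acidic. It expected the same group to work against positive character developing at C8 as H8 departs. The forecaster thought the methyl group would leave N9 a reasonably good proton acceptor. With no catalyst or metal to polarise the partners, the two hydrogens would have to move more or less together. The forecaster concluded that a double transfer between neutral closed-shell molecules would pay for this in its barrier. It reasoned that the acidified proton would be easily drawn to the basic nitrogen, and it judged that the carbon-hydrogen bond at C8 would be reluctant to break. On that reasoning H6-N9 should be moderately short at the transition state and H8-C3 should still be stretched. The forecaster assumed only a modest net change in stability, and it expected the transition state to sit roughly midway between reactant and product.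

Now to the energies. The setting, unless another is named: electronic energy, ωB97M-V/def2-TZVP//B3LYP-D3(BJ)/def2-SVP, the gas phase, with a barrier measured from the separated molecules. Between the two partners the frontier orbitals leave a gap of 7.1 eV from the HOMO of partner A to the LUMO of partner B at B3LYP-D3(BJ)/def2-SVP and a gap of 7.3 eV from the HOMO of partner B to the LUMO of partner A at B3LYP-D3(BJ)/def2-SVP. The step comes with a 6.8 kcal/mol reaction energy between the separate, relaxed molecules of the two sides, in electronic energy at ωB97M-V/def2-TZVP//B3LYP-D3(BJ)/def2-SVP in the gas phase. For the barrier itself, the calculation gives a 31.0 kcal/mol barrier above the separated molecules, in electronic energy at ωB97M-V/def2-TZVP//B3LYP-D3(BJ)/def2-SVP in the gas phase. The blind forecast of 42.0 kcal/mol for the barrier in electronic energy above the separated molecules at ωB97M-V/def2-TZVP//B3LYP-D3(BJ)/def2-SVP in the gas phase proved 11.0 kcal/mol too high.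

The geometry of the saddle point is the next matter, beginning with the new bond at C3. The optimised structure has H8-C3 at 1.51 Å at the transition state, against H8-C3 at 1.11 Å at the product end of the path. The blind forecast of 1.42 Å for H8-C3 at the transition state proved 0.09 Å too short, which counts as a hit.

The new bond at N9 is a separate question. In the computed saddle point stands H6-N9 at 1.08 Å, against H6-N9 at 1.02 Å at the product end of the path. The blind forecast of 1.28 Å for H6-N9 at the transition state proved 0.20 Å too long.

Two bonds remain, the ones that break. At C8 the path runs from H8-C8 at 1.11 Å at the reactant end of the path to H8-C8 at 1.29 Å at the transition state. At O6 it runs from O6-H6 at 0.99 Å at the reactant end of the path to O6-H6 at 1.56 Å at the transition state.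

Lengths alone leave open how far each bond has come, and the electronic picture adds to them. Bond orders are Wiberg bond orders in the IAO basis and charges are IAO charges, at B3LYP-D3(BJ)/def2-SVP. Around H6, O6-H6 has made 79% of its change in bond order at the transition state, and H6-N9 has made 77% of its change in bond order. Around H8, H8-C8 has made 40% of its change in bond order, and H8-C3 has made 37% of its change in bond order. The bond order of H8-C3 at the transition state, 0.34, is smaller than that of H6-N9, 0.72, and the bond order of H8-C8 at the transition state, 0.56, is larger than that of O6-H6, 0.17. At the transition state, H6-N9 is further along than H8-C3.

The hydrogens in transit can be followed by their charges as well. H6 starts with a charge of 0.32 e on H6 at the reactant end of the path and stands with a charge of 0.27 e on H6 at the transition state. H8 starts with a charge of 0.11 e on H8 at the reactant end of the path and stands with a charge of 0.07 e on H8 at the transition state.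

There remains the look of the saddle point as a whole. The path runs in one stage, with a synchronicity of 0.77 at the transition state. The four forming and breaking bonds have made 58% of their change in bond order on average at the transition state. The blind forecast that the transition state would be central holds: this is a central transition state.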